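`O=[C:7]=[CH:3]Br.Fc1cc(F)cc([CH:8]=[O:2])c1`

C3-C8 and C7-O2 are the two bonds to be made in `O=[C:7]=[CH:3]Br.Fc1cc(F)cc([CH:8]=[O:2])c1>>O=[C:7]1[C@@H:3](Br)[C@@H:8](c2cc(F)cc(F)c2)[O:2]1`. No bond is broken outright: C3-C7 drops to a single bond, and C8-O2 drops to a single bond. Four atoms carry all of these changes.

Which molecule brings which atoms? The bromoketene `O=[C:7]=[CH:3]Br` brings C3 and C7. C7 is the central carbon of its cumulated chain, double-bonded to C3 on one side and to an unlabelled oxygen on the other. C3 is the end of that chain and bears the bromine and one hydrogen. The aldehyde `Fc1cc(F)cc([CH:8]=[O:2])c1` brings C8 and O2: C8 is the formyl carbon, with one hydrogen and the aryl ring, and O2 is the formyl oxygen.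

What hangs on the aryl ring? It is a six-membered benzene ring with two fluorines, each meta to the carbon that bears the formyl group. Neither fluorine stands on a labelled atom, and the aryl ring is drawn alike on both sides of the arrow.

What do the new bonds build? One new bond joins carbon to carbon, the other joins carbon to oxygen, and the two molecules are then linked at both ends. The product `O=[C:7]1[C@@H:3](Br)[C@@H:8](c2cc(F)cc(F)c2)[O:2]1` is a four-membered lactone ring of three carbons and one oxygen. Going round it as drawn, C7 is bonded to C3, C3 to C8, C8 to O2 and O2 back to C7.

What has become of each atom? C7 keeps its double bond to the unlabelled oxygen and is now the lactone carbonyl carbon. C3 still bears the bromine and its hydrogen, C8 still bears the aryl ring and its hydrogen, and both are stereocentres as drawn. O2 is now the ring oxygen.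

What does the climb to the saddle point between these two ends cost?

Energies are electronic, at B3LYP-D3(BJ)/def2-SVP; the barrier is counted from the complex of the two partners; each number in a solvent rests on single points at the gas-phase geometries and is set against the gas phase; 0.5 kcal/mol or less counts as about the same. In the calculation this step has a barrier of 21.2 kcal/mol in the gas phase. For acetonitrile, the conductor-like model lowers the barrier by 0.9 kcal/mol; SMD lowers it by 1.9 kcal/mol. For toluene, the conductor-like model lowers the barrier by 0.4 kcal/mol; SMD lowers it by 1.0 kcal/mol: the first counts as about the same as in the gas phase. Between the two solvents in the conductor-like model the barrier differs by 0.5 kcal/mol, which counts as about the same.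

Charges are IAO charges. As drawn, the labelled atoms are C3 and C7 of the bromoketene and C8 and O2 of the aldehyde; at them C3-C8 and C7-O2 form, while C3-C7 and C8-O2 each drop to a single bond. Signs aside, the labelled atoms bear about as much charge at the transition state as at the reactant end of the path. Take 100 steps computed alike whose labelled atoms bear about as much charge, signs aside, at the transition state: acetonitrile in the conductor-like model lowers the barrier in 48 of them, leaves it about the same in 35 and raises it in 17; this step is among the 48 with the lower barrier; in SMD acetonitrile lowers this step's barrier.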